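Which groups sit on the reacting atoms of `CC(=O)[CH:6]=[N+:7]=[N-:8].Fc1ccccc1C[C:5]#[CH:4]>>CC(=O)[C@H:6]1[N:7]=[N:8][CH:4]=[C:5]1Cc1ccccc1F`? C6 carries an acetyl group and a hydrogen and is bonded to N7, with N8 at the end of the diazo unit. C4 is the alkyne carbon with the hydrogen, and C5 carries a methylene group that leads to a benzene ring with a fluorine next to the point of attachment. The step drawn here, read from left to right, is a 1,3-dipolar cycloaddition of a diazo compound to an alkyne. Which bonds have to change? C6-C5 and N8-C4 form, a five-membered ring closes, C4-C5 drops from a triple to a double bond, and C6-N7 drops to a single bond.

What could be said of the energies from this drawing alone? The forecaster reasoned that the acetyl group would stabilise the diazo compound and, mistakenly, that such a dipole should react best with electron-rich alkynes, whereas simple diazo ketones usually favour electron-poor ones. It expected the plain alkyl-substituted alkyne to be only weakly activated, and it thought this would hold the barrier up. Joining C6 to the substituted carbon C5 should add to the barrier, with the benzyl group pressed against the acetyl-bearing end of the dipole. The forecaster expected a downhill step because two strong sigma bonds would take the place of two pi bonds. It reasoned that the lost stabilisation of the diazo group would temper that gain.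

Before any number can mean something, we have to know how it is counted. Energies are given in electronic energy at ωB97M-V/def2-TZVP//B3LYP-D3(BJ)/def2-SVP in the gas phase and a barrier is counted from the complex of the two partners, unless something else is named. How high, then, is the saddle point? The calculation finds a 24.5 kcal/mol barrier at ωB97M-V/def2-TZVP//B3LYP-D3(BJ)/def2-SVP in the gas phase, in electronic energy, above the complex of the two partners. The blind forecast of 22.0 kcal/mol for the barrier in electronic energy above the complex of the two partners at ωB97M-V/def2-TZVP//B3LYP-D3(BJ)/def2-SVP in the gas phase turned out 2.5 kcal/mol too low.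

Is that the only figure one may call the barrier? Take zero-point energy first. Here the step faces a 24.8 kcal/mol barrier at ωB97M-V/def2-TZVP//B3LYP-D3(BJ)/def2-SVP in the gas phase, in electronic energy with zero-point energy, above the complex of the two partners. And enthalpy? The answer is a 23.7 kcal/mol barrier at ωB97M-V/def2-TZVP//B3LYP-D3(BJ)/def2-SVP in the gas phase, in enthalpy, above the complex of the two partners. The free energy of activation is the difference in free energy between the saddle point and the starting complex. For this quantity the step has a 26.9 kcal/mol barrier at ωB97M-V/def2-TZVP//B3LYP-D3(BJ)/def2-SVP in the gas phase, in free energy (harmonic, 1 atm), above the complex of the two partners. What of the low modes? Their treatment yields a 26.2 kcal/mol barrier at ωB97M-V/def2-TZVP//B3LYP-D3(BJ)/def2-SVP in the gas phase, in free energy (low modes after Grimme, 1 atm), above the complex of the two partners. Does the standard state matter as well? The harmonic route gives a 26.9 kcal/mol barrier at ωB97M-V/def2-TZVP//B3LYP-D3(BJ)/def2-SVP in the gas phase, in free energy (harmonic, 1 M), above the complex of the two partners. Beside it stands a 26.2 kcal/mol barrier at ωB97M-V/def2-TZVP//B3LYP-D3(BJ)/def2-SVP in the gas phase, in free energy (low modes after Grimme, 1 M), above the complex of the two partners.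

How much hangs on the level of theory? One set of structures, the saddle point and the minima on both sides as optimised at B3LYP-D3(BJ)/def2-SVP, gives a barrier in electronic energy above the complex of the two partners in the gas phase of 21.8 kcal/mol at B3LYP-D3(BJ)/def2-SVP, 22.9 kcal/mol at B3LYP/6-31G(d), 20.8 kcal/mol at PBE0-D3(BJ)/def2-SVP, 26.9 kcal/mol at ωB97X-D/def2-TZVP and 24.5 kcal/mol at ωB97M-V/def2-TZVP. Set each against the level of the geometries. From B3LYP-D3(BJ)/def2-SVP to B3LYP/6-31G(d)//B3LYP-D3(BJ)/def2-SVP the barrier, counted from the complex of the two partners, rises by 1.1 kcal/mol; both barriers are in electronic energy in the gas phase. From B3LYP-D3(BJ)/def2-SVP to ωB97X-D/def2-TZVP//B3LYP-D3(BJ)/def2-SVP the barrier, counted from the complex of the two partners, rises by 5.1 kcal/mol; both barriers are in electronic energy in the gas phase.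

Where does the step lead? The step has a -40.3 kcal/mol reaction energy at B3LYP-D3(BJ)/def2-SVP in the gas phase, in electronic energy, between the minima at the two ends of the path. It also has a -44.1 kcal/mol reaction energy at ωB97M-V/def2-TZVP//B3LYP-D3(BJ)/def2-SVP in the gas phase, in electronic energy, between the minima at the two ends of the path. The blind forecast of -38.0 kcal/mol for the reaction energy in electronic energy between the minima at the two ends of the path at ωB97M-V/def2-TZVP//B3LYP-D3(BJ)/def2-SVP in the gas phase turned out 6.1 kcal/mol too high.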